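Two molecules go in, and all four paths start from them: `C[CH:7]=[N+:5]=[N-:3]` and `CC(C)[C:1]1=[CH:8]CCC1`. I read the first one. C7 bears a methyl group and is joined to N5, and N5 is joined to N3. I read the second one. A five-membered ring holds the double bond C1-C8, and C1 bears the isopropyl group. The two ends of the chain are C7 and N3. The two carbons of the double bond are C1 and C8. I can pair them in two ways, and each pairing comes with two stereoisomers as drawn. That makes four paths, and I go by their numbers.

Path 2 is this one: `C[CH:7]=[N+:5]=[N-:3].CC(C)[C:1]1=[CH:8]CCC1>>CC(C)[C@@:1]12CCC[C@@H:8]1[N:3]=[N:5][C@H:7]2C`. Here C7-C1 forms and N3-C8 forms. Path 1 makes the same pair of bonds: `C[CH:7]=[N+:5]=[N-:3].CC(C)[C:1]1=[CH:8]CCC1>>CC(C)[C@@:1]12CCC[C@@H:8]1[N:3]=[N:5][C@@H:7]2C`. Its product differs from that of path 2 in the configuration drawn at C7. Path 4 pairs the ends the other way: `C[CH:7]=[N+:5]=[N-:3].CC(C)[C:1]1=[CH:8]CCC1>>CC(C)[C@:1]12CCC[C@H:8]1[C@@H:7](C)[N:5]=[N:3]2`. Here C7-C8 forms and N3-C1 forms. Path 3 makes that same pair of bonds: `C[CH:7]=[N+:5]=[N-:3].CC(C)[C:1]1=[CH:8]CCC1>>CC(C)[C@@:1]12CCC[C@@H:8]1[C@@H:7](C)[N:5]=[N:3]2`. Its product differs from that of path 4 in its drawn configuration. On all four paths C7-N5 drops to a single bond and C1-C8 drops to a single bond. At each transition state the reacting atoms form a ring of five atoms: C7, N5, N3 and the two carbons of the old double bond.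

Now I set down what is open. How far have the two new bonds come at each transition state? Do they stand level? How high is each barrier? Does the choice of pairing show in the barrier, or the choice of configuration? What charge do the ring carbons carry at the transition state?

I go to the transition states. Charges are IAO charges and bond orders are Wiberg bond orders in the IAO basis, at B3LYP-D3(BJ)/def2-SVP. I note their place on the path for the whole set: the transition state is early in all four paths. I need one more convention before any height. Here the level is ωB97M-V/def2-TZVP//B3LYP-D3(BJ)/def2-SVP in the gas phase, energies are told in electronic energy and a barrier is measured from the separated molecules, save where something else is named.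

I take path 2. On average the two forming bonds stand at 34% of their change in bond order at the transition state of path 2. C7-C1 and N3-C8 are about equally far along at the transition state of path 2. The structure shows a synchronicity of 0.96 at the transition state of path 2. The calculation comes to a barrier of 17.5 kcal/mol in electronic energy above the separated molecules at ωB97M-V/def2-TZVP//B3LYP-D3(BJ)/def2-SVP in the gas phase on path 2.

I turn to path 4. On average the two forming bonds stand at 30% of their change in bond order at the transition state of path 4. This structure has a synchronicity of 0.91 at the transition state of path 4. Its energy comes out as a barrier of 15.9 kcal/mol in electronic energy above the separated molecules at ωB97M-V/def2-TZVP//B3LYP-D3(BJ)/def2-SVP in the gas phase on path 4.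

I turn to path 3. On average the two forming bonds stand at 30% of their change in bond order at the transition state of path 3. Here I find a synchronicity of 0.89 at the transition state of path 3. Next comes a barrier of 15.5 kcal/mol in electronic energy above the separated molecules at ωB97M-V/def2-TZVP//B3LYP-D3(BJ)/def2-SVP in the gas phase on path 3.

I end the round with path 1. On average the two forming bonds stand at 32% of their change in bond order at the transition state of path 1. At the transition state of path 1, C7-C1 and N3-C8 are about equally far along. That structure has a synchronicity of 0.97 at the transition state of path 1. Its energy comes to a barrier of 16.9 kcal/mol in electronic energy above the separated molecules at ωB97M-V/def2-TZVP//B3LYP-D3(BJ)/def2-SVP in the gas phase on path 1.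

Now I set the barriers side by side. Across the series the calculation has a range of 2.0 kcal/mol between the lowest and the highest value of the barrier in electronic energy above the separated molecules at ωB97M-V/def2-TZVP//B3LYP-D3(BJ)/def2-SVP in the gas phase in the series. I start with the two paths of the second pairing. The barrier in electronic energy above the separated molecules at ωB97M-V/def2-TZVP//B3LYP-D3(BJ)/def2-SVP in the gas phase of path 3 and that of path 4 lie 0.4 kcal/mol apart, which counts as about the same. Path 3 and path 4 lie too close to name a winner. I hold path 3 against path 1. Going from path 1 to path 3 lowers the barrier in electronic energy above the separated molecules at ωB97M-V/def2-TZVP//B3LYP-D3(BJ)/def2-SVP in the gas phase by 1.4 kcal/mol, from 16.9 kcal/mol to 15.5 kcal/mol. I hold it against path 2 as well. Going from path 3 to path 2 raises the barrier in electronic energy above the separated molecules at ωB97M-V/def2-TZVP//B3LYP-D3(BJ)/def2-SVP in the gas phase by 2.0 kcal/mol, from 15.5 kcal/mol to 17.5 kcal/mol. One pair remains for me to read. The barrier in electronic energy above the separated molecules at ωB97M-V/def2-TZVP//B3LYP-D3(BJ)/def2-SVP in the gas phase on path 4, 15.9 kcal/mol, and that on path 1, 16.9 kcal/mol, are about the same.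

Next I look at the two ring carbons at each saddle point. The calculation places -0.17 e on C8 at the transition state of path 2 and -0.01 e on C1. Beside them I put -0.17 e on C8 at the transition state of path 4 and -0.01 e on C1. Then I write down -0.17 e on C8 at the transition state of path 3 and -0.01 e on C1. The set closes with -0.16 e on C8 at the transition state of path 1 and -0.02 e on C1.

Each path ends in its own product. In rising order of the reaction energy in electronic energy between the separate, relaxed molecules of the two sides at ωB97M-V/def2-TZVP//B3LYP-D3(BJ)/def2-SVP in the gas phase: path 3, -44.3 kcal/mol, and path 4, -43.6 kcal/mol, about the same; path 1, -41.1 kcal/mol; path 2, -39.3 kcal/mol. Does the reaction energy go along with the barrier here? Among the four paths, in every pair that differs in both, the lower barrier in electronic energy above the separated molecules at ωB97M-V/def2-TZVP//B3LYP-D3(BJ)/def2-SVP in the gas phase goes with the lower reaction energy between the separate, relaxed molecules of the two sides.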